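Given only the structures of `COc1ccc([CH:7]=[N+:9]=[N-:4])cc1.c1cc([C:3]#[CH:2])co1>>COc1ccc([C@H:7]2[N:9]=[N:4][CH:2]=[C:3]2c2ccoc2)cc1`, the forecaster pictured the diazo group as the three-atom component and the triple bond as the two-atom component. The step drawn here, read from left to right, is a 1,3-dipolar cycloaddition of a diazo compound to an alkyne. Partner A is `COc1ccc([CH:7]=[N+:9]=[N-:4])cc1`, which bears N4, C7 and N9, and partner B is `[CH:2]#[C:3]c1ccoc1`, which bears C2 and C3. In the drawing, C7 carries one hydrogen and a benzene ring with a methoxy group para to it, and C7 is joined to N9, which is joined to the terminal N4. C3 carries the furan ring, and C2 is the terminal alkyne carbon with its one hydrogen. The new bonds are C7-C3 and N4-C2, and they close a ring of five atoms that holds C7, N9, N4, C2 and C3. In the product, C7 is a saturated ring carbon with its hydrogen and its aryl ring, and C7-N9 drops to a single bond. The triple bond between C2 and C3 ends as the ring double bond.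

The forecaster reasoned that the methoxy group would push electron density toward the diazo carbon, and that C7 would be the nucleophilic end of the dipole. It reasoned that the main orbital interaction would run from the dipole into the alkyne. The furan ring on C3 was thought to be mildly electron-rich, so the alkyne should be an unactivated partner with a weak polarity match. The forecaster argued that joining C7 to the substituted carbon C3 would cost distortion energy. It expected this orientation to make the barrier higher than the opposite orientation would. The forecaster reasoned that the passage from the encounter complex to one ordered transition state would lose translational and rotational freedom and add an entropic cost. The forecaster concluded that these terms should fix one estimate for the free-energy barrier. For the geometry, the forecaster expected both forming bonds to be still long at the transition state. It reasoned that C7-C3 would be the shorter of the two because the nucleophilic carbon end should lead the attack. It concluded that the transition state would be central, with both bonds distant from their final lengths and the alkyne already bending.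

The calculation starts from the same two partners. Here the level is ωB97M-V/def2-TZVP//B3LYP-D3(BJ)/def2-SVP in the gas phase, energies are told in free energy (low modes after Grimme, 1 M) and a barrier is measured from the complex of the two partners, save where something else is named. The path has a single stage. The step as a whole comes with a -42.4 kcal/mol reaction energy in free energy (low modes after Grimme, 1 M) between the minima at the two ends of the path at ωB97M-V/def2-TZVP//B3LYP-D3(BJ)/def2-SVP in the gas phase. Reshaping the partners is the price of reaching the saddle point, and the electronic distortion energy of partner A at B3LYP-D3(BJ)/def2-SVP in the gas phase, 18.9 kcal/mol, is larger than that of partner B, 10.0 kcal/mol. Between the frontier orbitals of the two partners, the gap from the HOMO of partner A to the LUMO of partner B at B3LYP-D3(BJ)/def2-SVP, 4.7 eV, and the gap from the HOMO of partner B to the LUMO of partner A at B3LYP-D3(BJ)/def2-SVP, 4.9 eV, are about the same.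

The height of the step in free energy is the next question. Keeping the structures of the saddle point and of the minima on both sides as B3LYP-D3(BJ)/def2-SVP gave them, the barrier in free energy (low modes after Grimme, 1 M) above the complex of the two partners in the gas phase is 21.0 kcal/mol at B3LYP-D3(BJ)/def2-SVP, 21.8 kcal/mol at B3LYP-D3(BJ)/def2-TZVP, 24.2 kcal/mol at M06-2X/6-311+G(d,p), 23.9 kcal/mol at ωB97X-D/def2-SVP and 23.1 kcal/mol at ωB97M-V/def2-TZVP. The blind forecast of 24.0 kcal/mol for the barrier in free energy (low modes after Grimme, 1 M) above the complex of the two partners at ωB97M-V/def2-TZVP//B3LYP-D3(BJ)/def2-SVP in the gas phase came out 0.9 kcal/mol too high, which counts as a hit.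

Next comes the geometry of the saddle point. The optimised structure has C7-C3 measuring 2.31 Å at the transition state. The forecast of 2.25 Å for C7-C3 came out 0.06 Å too short, which counts as a hit. The same structure has N4-C2 measuring 2.17 Å. The forecast of 2.35 Å for N4-C2 came out 0.18 Å too long. The guess that C7-C3 would be the shorter forming bond does not hold: N4-C2 is the shorter. The path ends with C7-C3 measuring 1.51 Å at the product end of the path and N4-C2 measuring 1.42 Å.

The bond orders are of Wiberg's kind, in the IAO basis and the charges are IAO charges, at B3LYP-D3(BJ)/def2-SVP. The forming bonds carry C7-C3 with a bond order of 0.26 at the transition state and N4-C2 with a bond order of 0.33. Among the bonds already present in the partners stand C7-N9 with a bond order of 1.27, C3-C2 with a bond order of 2.49 and N9-N4 with a bond order of 2.25. Along the path N4-C2 and C7-C3 change together. C7-C3 stands at 26% of its change in bond order at the transition state, and N4-C2 stands at 29% of its change in bond order. The pair of new bonds shows a synchronicity of 0.95 at the transition state. N4-C2 and C7-C3 are about equally far along at the transition state. On average the two forming bonds stand at 28% of their change in bond order at the transition state. As for the place of the saddle point on the path, the blind forecast that the transition state would be central does not hold: the saddle point is early.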